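Here is the step as drawn: `[CH3:7][C@@:5]([O:6][C:8](C)=[O:9])(c1ccc2cnc(Nc3ccccc3)cc2n1)C1CCN(CC1)C>>[O:6]=[C:8]([OH:9])C.N1(C)CCC(CC1)[C:5](c1ccc2cnc(cc2n1)Nc1ccccc1)=[CH2:7]`. C5 carries no hydrogen. Its four groups are the acetate, bound through O6, the methyl carbon C7, a piperidine ring and a fused ring system. The piperidine nitrogen bears a methyl group. The fused system is two six-membered rings holding two ring nitrogens and a phenylamino group. C5 sits on the ring carbon next to one of those nitrogens. In the acetate, C8 is double-bonded to O9, single-bonded to O6, and bears a methyl group of its own. H7 is one of the hydrogens on C7.

In kind, the step is a loss of acetic acid from an acetate.

The drawings give the bookkeeping. O6-C5 breaks, C7-H7 breaks, and O9-H7 forms. The two acetate oxygens swap roles: C8-O9 becomes a single bond and C8-O6 becomes double. In the other product, C5-C7 becomes a double bond.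

That leaves plain questions. How far have O6-C5 and C7-H7 stretched at the transition state? How close has H7 come to O9? How much bonding does each of those contacts carry there, and how far has the acetate changed its own bonds?

In the reactant, the computation yields O6-C5 at 1.46 Å at the start of the path and C7-H7 measuring 1.08 Å at the reactant end. The optimised saddle point shows O9-H7 measuring 1.41 Å and O6-C5 at 2.18 Å and C7-H7 at 1.25 Å. For comparison, the acid product has O9-H7 at 0.98 Å in the path's last minimum.

Distances are only part of what a chemist wants from this structure, so bonding needs a figure too. Here, GFN2-xTB provided the Wiberg bond orders. The saddle point shows a bond order of 0.28 for O9-H7 at the transition state, a bond order of 0.21 for O6-C5 and a bond order of 0.53 for C7-H7. The same structure shows a bond order of 1.43 for C8-O9, a bond order of 1.49 for C8-O6 and a bond order of 1.36 for C5-C7.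

Now the energy. How high is that structure, and do the products lie above or below the reactant? For the energies, values are gas-phase electronic energy, measured from the starting minimum. The source of both geometries and energies is OrbMol v2 (a neural network potential). The potential imitates ωB97M-V with def2-TZVPD. The electronic energies were corrected by a small network trained on related steps at the potential's target DFT level. The computation returns a 42.0 kcal/mol barrier. For the two products, it gives an energy change of 6.1 kcal/mol between the path's two minima, the products lying together as one complex. The path started from a single starting conformer. Zero-point energy is not part of the electronic energies, while a hydrogen moves in this step.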